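`C(C[C@@H]1COCCO1)C[C:1](C[C@@H]1COCCO1)=[O:4].[RuH2:5]<-1<-2(<-[C-]#[O+])<-[P](CC[NH:6]2CC[P]1(C(C)C)C(C)C)(C(C)C)C(C)C`

Both sides of this step keep a dioxane ring at the end of each chain on C1, the second hydride on Ru5 and the bond N6-H6. Here is the whole step: `C(C[C@@H]1COCCO1)C[C:1](C[C@@H]1COCCO1)=[O:4].[RuH2:5]<-1<-2(<-[C-]#[O+])<-[P](CC[NH:6]2CC[P]1(C(C)C)C(C)C)(C(C)C)C(C)C>>C(C[C@@H]1COCCO1)C[C@H:1](C[C@@H]1COCCO1)[O-:4].[RuH+:5]<-1<-2(<-[P](CC[NH:6]2CC[P]1(C(C)C)C(C)C)(C(C)C)C(C)C)<-[C-]#[O+]`

The step is the shift of a hydride from a pincer complex of ruthenium to a carbonyl group, as far as the ion pair. The two molecules make up one complex at the start. The origin of both energies and geometries is a neural network potential named OrbMol v2. What sits on the metal? In the starting complex Ru5 holds carbon monoxide and an amine pincer with two diisopropylphosphino arms. Arrows in the drawing mark ligands that give both electrons of the bond. And what changes? In the drawing C1-H5 forms while Ru5-H5 breaks. Where does it stop? The step ends at an ion pair, in which O4 is held by H6 on N6.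

The forecaster had the structures, the type of step, the method and a remark on the start, but no number. The forecaster reasoned that the two hydrides, set opposite each other on the metal, pushed hard on one another and left H5 easy to release, while the electron-rich phosphine arms outweighed the pull of the carbon monoxide and kept the metal rich. It expected the amine proton H6 to hydrogen-bond to O4 as H5 moved toward C1, and it judged that this bond, strengthening as charge built on O4, was the main stabiliser of the saddle point and of the final pair. Against that it set a plain dialkyl ketone, a poor electrophile with C1 somewhat crowded by its branched chains and with ring oxygens too distant to help, and it reasoned that these features raised the barrier modestly. It judged that separating charge in the gas phase cost energy and that the metal cation was left with an open site, which put the product uphill. It reasoned that the climb stayed moderate, as a strong carbon-hydrogen bond formed and H6 kept the alkoxide tightly held, perhaps with help from nearby ether oxygens. The forecaster concluded that an uphill step gave a somewhat late saddle point, with the reactive hydride keeping it from being very late.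

OrbMol v2 imitates ωB97M-V/def2-TZVPD, and a small network trained at that level on like steps corrected its electronic energies. Zero-point energy is left out of the electronic energies, while a hydrogen moves in this step. Gas-phase electronic energy is meant, counted from the first minimum. How tall is the climb? The answer is a saddle point 9.2 kcal/mol above the start. One conformer and arrangement of the partners was followed, and a lower one may exist. The forecast of 11.0 kcal/mol for the barrier came out 1.8 kcal/mol too high. How far uphill does the step end? Counted from the start, the final form is 6.9 kcal/mol higher. The guess for the end minus the start, 6.0 kcal/mol, ended up 0.9 kcal/mol too low. That leaves 2.3 kcal/mol for the reverse step. One barrier of the step, forward or back, is near the method's error.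

What does the saddle point look like? C1-H5 is 1.61 Å in the transition structure, and at the saddle point Ru5-H5 reads 1.79 Å. The guess for C1-H5 at the saddle, 1.60 Å, ended up 0.01 Å too short, and the forecast of 1.87 Å for Ru5-H5 in the transition structure lay 0.08 Å too long. And what is the amine proton doing? O4···H6 is 1.91 Å in the transition structure, and N6-H6 is 1.03 Å at the transition state. The angle N6-H6-O4 measures 149° at the transition state. The angle Ru5-H5-C1 measures 144° in the transition state, and at the transition state Ru5-N6 stands at 2.18 Å. O4-C1 stands at 1.26 Å in the transition state. What happens once the hydride has arrived? At the end H5 still bridges to Ru5, a contact that is not drawn. No bond lengths are given for the start and the end, as too few were checked. Just this one step of the cycle was computed.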